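The forecaster could see the two drawn structures, the list of bonds that change, and what was asked. It could see no energy, no length and no frequency from the calculation.

What do the structures show? The reactant is `C/[CH:8]=[CH:6]\[OH:3]`, an enol in which C6 carries the hydroxyl oxygen O3 and the hydrogen H6, and is doubly bonded to C8, which carries a methyl group. The product is `[H]/[O+:3]=[C-:6]/[CH2:8]C`. H6 moves from one carbon to its neighbour: C6-H6 breaks and C8-H6 forms. In the drawing C6-C8 drops to a single bond and C6-O3 rises to a double bond, with a formal positive charge on O3 and a formal negative charge on C6. The three reacting atoms C6, C8 and H6 make a ring of three atoms at the saddle point.

How did the forecaster get to a barrier? The forecaster reasoned that a fully bonded alkene turns into a species with a two-substituent carbon, so that the product should lie high above the reactant. It thought that donation from the hydroxyl oxygen would soften this cost. The forecaster assumed that the way back from product to reactant would cost a small amount, and it reasoned that the forward barrier should be the energy of reaction plus that amount.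

Where did it place the saddle point? The forecaster argued that a product of such high energy should give a late transition state. It expected H6 to stand closer to C8 than to C6, with the breaking bond stretched.

Now the geometry. In the reactant the optimised structure has C6-H6 at 1.10 Å at the reactant end of the path. At the saddle point the migrating hydrogen bridges the two carbons, with C8-H6 at 1.35 Å at the transition state. For the forming bond, the forecast of 1.30 Å for C8-H6 is 0.05 Å shorter than the calculated value and counts as a hit. On the other side of the bridge lies C6-H6 at 1.31 Å. The forecast of 1.42 Å for C6-H6 is 0.11 Å longer than the calculated value and counts as a hit.

How far have the bonds come? A convention comes in here: charges are IAO charges and bond orders are Wiberg bond orders in the IAO basis, at B3LYP-D3(BJ)/def2-SVP. By that count C8-H6 stands at 47% of its change in bond order at the transition state, and C6-H6 stands at 50% of its change in bond order. On average the two forming and breaking bonds stand at 48% of their change in bond order. As to the place of the saddle point along the path, the blind forecast that the transition state would be late does not hold: the transition state is central.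

How high is the climb? The convention for energies: unless something else is named, an energy here is an electronic energy at ωB97M-V/def2-TZVP on geometries from B3LYP-D3(BJ)/def2-SVP in the gas phase, and a barrier is counted from the minimum at the reactant end of the path. The hydrogen shift has a barrier of 59.5 kcal/mol in electronic energy above the minimum at the reactant end of the path at ωB97M-V/def2-TZVP//B3LYP-D3(BJ)/def2-SVP in the gas phase. Against that number, the blind forecast of 72.0 kcal/mol for the barrier in electronic energy above the minimum at the reactant end of the path at ωB97M-V/def2-TZVP//B3LYP-D3(BJ)/def2-SVP in the gas phase lies 12.5 kcal/mol over the calculated value.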